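Before any number is trusted, it pays to see what the drawing alone commits us to. The reactant is `[H]/N=[C:3](/O)[C:7]([OH:2])=[C:9](C)C`. C7 carries the hydroxyl oxygen O2 and is joined to two carbon neighbours. One is C3, the carbon that bears an imine nitrogen and a hydroxyl group of its own. The other is C9, which holds two methyl groups and is drawn with a double bond to C7. The product is `[H]/N=[C:3](/O)[C:9](C)(C)/[C-:7]=[O+:2]/[H]`. There C3 is attached to C9, which now has four carbon neighbours, and C7 is left with only C9 and O2, drawn with a formal negative charge on carbon and a formal positive charge on oxygen.

So the whole group on C3 moves from one carbon to the next one. C3-C9 forms. C7-C3 breaks. The bond C7-C9 drops to a single bond, and C7-O2 rises to a double bond. The three carbons C3, C7 and C9 make up a ring of three atoms at the transition state, with C3 as the atom that travels.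

What has to be known? How high is the energy along the way, and where on the way is its top? How do the lengths of the forming and the breaking bond stand at each end of the change? Does the path pass through one stage or through several?

Two conventions must be fixed, or the numbers mean nothing. On the energies: the level is B3LYP-D3(BJ)/def2-SVP in the gas phase and the energies are given in electronic energy, unless something else is named; a barrier is counted from the minimum at the reactant end of the path. On the bonds: bond orders are Wiberg bond orders in the IAO basis.

Start at the reactant end and look at the distance from C3 to each of its two partners. The calculation gives that at 2% of the stretch of the path in which the bonds change the electronic energy at B3LYP-D3(BJ)/def2-SVP in the gas phase is 41.3 kcal/mol above the minimum at the reactant end of the path, with C3-C9 at 2.21 Å (bond order 0.08), C7-C3 at 1.50 Å (0.98).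

The next thing to ask is whether anything interrupts the migration. According to the calculation, the path has a single stage. Then the position of the top needs a number: the transition state comes at 63% of the stretch of the path in which the bonds change. A sceptic also wants a measure that rests on the bonds themselves, and judged by how far the bond changes have come, the transition state is central.

For each of the two bonds to C3 a midpoint of its change can be located. The calculation finds that C3-C9 reaches half of its change at 54% of the stretch of the path in which the bonds change, and that C7-C3 reaches half of its change at 62% of that stretch.

How high is the top? The calculation gives a barrier of 65.8 kcal/mol in electronic energy above the minimum at the reactant end of the path at B3LYP-D3(BJ)/def2-SVP in the gas phase. What does a second functional say of the same climb? The calculation gives a barrier of 63.4 kcal/mol in electronic energy above the minimum at the reactant end of the path at ωB97M-V/def2-TZVP//B3LYP-D3(BJ)/def2-SVP in the gas phase.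

What remains is the product end, where the same two distances from C3 are the things to inspect, along with the energy still held by the molecule. The calculation gives that at 97% of the stretch of the path in which the bonds change the electronic energy at B3LYP-D3(BJ)/def2-SVP in the gas phase is 55.0 kcal/mol above the minimum at the reactant end of the path, with C3-C9 at 1.58 Å (bond order 0.86), C7-C3 at 2.13 Å (0.11).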